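Student: Looking only at the two drawings, how high would someone put the barrier for this rearrangement, and how do those guesses stand next to the calculation?

Tutor: Let me begin where the forecaster began. The forecaster thought at once that this step should be very costly. Before its reasons, here is what the drawings say. The reactant is `O=[CH:1][NH:5]N[CH:3]=[O:7]`, a hydrazine with a formyl group on each nitrogen. The product is `O=[CH:1][O:7][CH:3]1N[NH:5]1`. Four atoms carry the event, namely C1, N5, C3 and O7, and at the saddle point they make up a ring of four atoms. N5-C1 breaks. The formyl carbon leaves its nitrogen. C1-O7 forms. That formyl group now sits on the oxygen of the other formyl group. N5-C3 forms. N5 and C3 are both joined to the other nitrogen. A ring of three atoms closes. C3-O7 drops to a single bond.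

Now the reasoning. The forecaster argued that N5-C1 is an amide-type bond held by delocalization of the nitrogen lone pair into its carbonyl group, and that this delocalization would have to be given up for C1 to move. It reasoned that the carbonyl group at C3 would be sacrificed as well. The forecaster judged that the small ring with two nitrogens would place the product well above the reactant in energy, and that the new ester-type group would not compensate. It also expected poor alignment in the cyclic arrangement, because C1 would have to travel a long way to reach O7. From all this the forecaster concluded that the barrier should be very high. It held that a strongly uphill step should have a late transition state, one that would look like the product. The forecaster pictured both forming bonds as already fairly short there, and it guessed that the two distances would be of similar magnitude.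

Let us turn to the geometry that the calculation gives. The saddle point shows lengths of 1.49 Å for N5-C3 and 1.83 Å for C1-O7 and 1.70 Å for N5-C1 at the transition state. The two forming bonds differ more in length than the forecaster guessed. For reference, the path starts with N5-C1 at 1.38 Å at the reactant end of the path. It finishes with N5-C3 at 1.42 Å at the product end of the path and C1-O7 at 1.34 Å.

Lengths tell only part of how far a bond has come, and bond orders help here. A word on terms: by bond order is meant the Wiberg bond order in the IAO basis, by charge the IAO charge, at B3LYP-D3(BJ)/def2-SVP. By that count, N5-C3 has made 79% of its change in bond order at the transition state. For the migrating carbon, C1-O7 has made 39% of its change in bond order, while N5-C1 has made 48% of its change in bond order. The carbonyl bond at the ring carbon appears as C3-O7 with a bond order of 1.21. On the two new bonds, the bond order of N5-C3 at the transition state, 0.80, is larger than that of C1-O7, 0.43. As for the sequence, along the path C1-O7 lags behind N5-C3, and along the path the bonds change in one stage. Over the whole set, on average the three forming and breaking bonds stand at 55% of their change in bond order at the transition state.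

The charges add a small note. On the accepting oxygen the calculation gives -0.43 e on O7 at the reactant end of the path. At the saddle point it gives -0.53 e on O7 at the transition state.

Now the energies, and a convention for them: unless something else is named, an energy here is an electronic energy at ωB97M-V/def2-TZVP on geometries from B3LYP-D3(BJ)/def2-SVP in the gas phase, and a barrier is counted from the minimum at the reactant end of the path. For the climb the calculation gives a barrier of 67.8 kcal/mol in electronic energy above the minimum at the reactant end of the path at ωB97M-V/def2-TZVP//B3LYP-D3(BJ)/def2-SVP in the gas phase. You may ask how much this depends on the functional: on this one geometry the barrier in electronic energy above the minimum at the reactant end of the path in the gas phase comes to 73.6 kcal/mol at B3LYP-D3(BJ)/def2-SVP, 67.2 kcal/mol at M06-2X/def2-TZVP and 67.8 kcal/mol at ωB97M-V/def2-TZVP. From end to end the calculation gives a reaction energy of 32.7 kcal/mol in electronic energy between the minima at the two ends of the path at ωB97M-V/def2-TZVP//B3LYP-D3(BJ)/def2-SVP in the gas phase.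

With that we can go through the guesses one at a time. On the height of the climb, the blind forecast of 68.0 kcal/mol for the barrier in electronic energy above the minimum at the reactant end of the path at ωB97M-V/def2-TZVP//B3LYP-D3(BJ)/def2-SVP in the gas phase came out 0.2 kcal/mol too high, which counts as a hit. On the bond that closes the three-membered ring, the blind forecast of 1.72 Å for N5-C3 at the transition state came out 0.23 Å too long. On the bond from the formyl carbon to oxygen, the forecast of 1.78 Å for C1-O7 came out 0.05 Å too short, which counts as a hit. On the place of the saddle point along the path, the blind forecast that the transition state would be late does not hold: the saddle point is central.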